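`CC(=O)N(C)C[C@@:2]1([N:8](C)C)[N:3]=[N:9]1`

Student: What happens to the three-membered ring of this molecule when it opens, and how high is the barrier?

Tutor: Read the groups around the reacting carbon, C2, straight off the drawing: `CC(=O)N(C)C[C@@:2]1([N:8](C)C)[N:3]=[N:9]1>>CC(=O)N(C)C[C:2][N:8](C)C.[N:3]#[N:9]`. As drawn, from left to right, this step is a loss of dinitrogen from a diazirine to a carbene.

In the reactant, C2 is the one carbon of a three-membered ring. The other two ring members are N3 and N9, and these two nitrogens are joined to each other by a double bond. Outside the ring, C2 carries two further groups. One is a dimethylamino group, attached through N8. The other is a methylene group, and that methylene is attached to a nitrogen bearing a methyl group and an acetyl group, which makes this end of the molecule an amide. None of the bonds of the amide stands among those that change, and no atom in any of the drawn species carries a formal charge.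

Two bonds break in this step: C2-N3 and C2-N9. Both are ring bonds and both end at C2, so the ring opens completely at its carbon, and N3 and N9 leave as one small molecule. The link between N3 and N9, drawn double in the ring, is drawn triple in that free dinitrogen. What is new in the organic product is C2 itself: it has two neighbours, the methylene carbon and N8, and it has no bond to either ring nitrogen.

Geometries from B3LYP-D3(BJ)/def2-SVP; on them electronic energies in the gas phase, barriers from the reactant at its lowest located minimum. The barrier of this step: 16.0 kcal/mol at B3LYP-D3(BJ)/def2-SVP; 12.7 kcal/mol at B3LYP-D3(BJ)/def2-TZVP; the move, -3.3 kcal/mol. Eight of ten of the 53 steps of its class computed alike show a move between -5.3 kcal/mol and -3.4 kcal/mol, with a median of -4.3 kcal/mol: this step lies over the upper end of that span. Add the class's median to a barrier at B3LYP-D3(BJ)/def2-SVP: in eight of ten or more of these steps the sum lay within 1.0 kcal/mol of the barrier at B3LYP-D3(BJ)/def2-TZVP; on a next step of the class allow for as much. On this step itself 16.0 kcal/mol with the median added gives 11.7 kcal/mol, 1.0 kcal/mol from the 12.7 kcal/mol at B3LYP-D3(BJ)/def2-TZVP: within that allowance; that allowance is the span's longer side: a step can lie beyond the nearer end of the span and within the allowance; with nothing added the two barriers lie 3.3 kcal/mol apart; this step is one of the 53 steps counted.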